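What is the first structure, as drawn, before anything changes? It is `CC(=O)[C@H]1C[C@H]1C`, and with labels on the atoms that take part it is `C[C:1](=O)[C@H:5]1[CH2:8][C@H:2]1C`. Three carbons, C5, C8 and C2, make a three-membered ring. C5 carries the hydrogen H5 and an acetyl group, whose carbonyl carbon is C1. C8 is a methylene group. C2 carries a methyl group and one hydrogen. Both C5 and C2 are drawn as stereocentres.

What are the labels worth, and what differs between the first structure and the last?

The labels are carried from one step into the next, so that an atom has one label throughout. Where a molecule has several like atoms, which of them gets the label is our convention, no finding. From the first structure to the last, by the labels: C1-H5 is there at the end and was not at the start; C5-C1, C2-C8 and C5-H5 were there at the start and are not at the end; C2-C1 forms and breaks again on the way.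

Which bonds change in the first step? In step 1 C2-C1 forms and C5-C1 and C2-C8 break. All four labelled carbons are involved, and at the saddle point the reacting atoms form a ring of four atoms. One molecule stands on each side of this step, and nothing is added or given off.

What molecule does that give? The product is `C=C[C@@H](C)C(C)=O`, with labels `C[C:1](=O)[C@H:2](C)[CH:5]=[CH2:8]`. The three-membered ring is open, and what is drawn is a chain with branches. In the product the acetyl group stands on C2. C5-C8 rises to a double bond. C5, which carries H5, and the methylene carbon C8 make a vinyl group on C2. C2 has four different neighbours: its methyl group, the acetyl carbon C1, the vinyl carbon C5 and one hydrogen. It is the one stereocentre drawn in this molecule.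

In what kind of energy are the barriers counted, and whose numbers are they?

All energies here are electronic energies, without zero-point or thermal corrections, at B3LYP-D3/TZVP in the gas phase; a barrier counts from the side before its step, each molecule optimised on its own. The energies are the RGD1 data set's own, at B3LYP-D3/TZVP; the set tied each saddle point to its reaction by a trained classifier and reports no path followed from any of them at a DFT level; bond orders and charges are ours, at B3LYP-D3(BJ)/def2-SVP on its geometries.

How high is the barrier of the first step? The calculation finds a barrier of 79.7 kcal/mol for step 1. Beside it stands a reaction energy of -4.0 kcal/mol for step 1.

How far has each bond come at this saddle point? Charges are IAO charges and bond orders are Wiberg bond orders in the IAO basis, at B3LYP-D3(BJ)/def2-SVP on the data set's geometries. The optimised saddle-point structure has lengths of 1.64 Å for C2-C1 and 1.54 Å for C5-C1 and 2.21 Å for C2-C8 at the saddle point of step 1. The forming bond shows a bond order of 0.71 for C2-C1, and the two breaking bonds show a bond order of 0.84 for C5-C1 and a bond order of 0.42 for C2-C8. The ring bond beside them has a bond order of 1.45 for C5-C8.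

Which bonds change in the second step? In step 2 C1-H5 forms and C5-H5 and C2-C1 break. In the reactant of this step H5 sits on C5, C5 is bonded to C2, and C2 is bonded to C1. At the saddle point these reacting atoms, H5, C5, C2 and C1, form a ring of four atoms.

What molecules does that give? There are two: `C=C=CC`, with labels `C[CH:2]=[C:5]=[CH2:8]`, and `CC=O`, with labels `C[CH:1]=O`. In the four-carbon product C2-C5 rises to a double bond. C5 there has two double bonds, one to C2 and one to C8, and bears no hydrogen. C2 carries its methyl group and one hydrogen, and C8 is a methylene group. In the two-carbon product C1 carries the former H5 beside its oxygen and its methyl group, which makes an aldehyde where the reactant of this step had a methyl ketone. Neither product is drawn with a stereocentre.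

How high is the barrier of the second step? Here the computed result is a barrier of 88.7 kcal/mol for step 2. The step has a reaction energy of 35.1 kcal/mol for step 2 and, for the back reaction, a reverse barrier of 53.5 kcal/mol for step 2.

How far has each bond come at this saddle point? Its geometry shows lengths of 1.25 Å for C1-H5 and 1.57 Å for C5-H5 and 1.87 Å for C2-C1 at the saddle point of step 2. The bond to hydrogen that forms has a bond order of 0.57 for C1-H5, and the one that breaks has a bond order of 0.25 for C5-H5. The breaking carbon-carbon bond has a bond order of 0.53 for C2-C1, and its neighbour has a bond order of 1.23 for C2-C5.

What may be said of the two steps laid end to end?

Each step is an entry of its own in the data set; we have joined them: one entry's product is the next entry's reactant, and its energies in the two entries agree within 0.05 kcal/mol. Whether a molecule would take this road, the numbers do not say.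

What surrounds the molecule in the middle? This group of numbers is about the open-chain ketone and the two saddle points beside it. From the product of step 1 the way back is lower than the way on: 83.7 kcal/mol back over step 1's saddle point, 88.7 kcal/mol on over step 2's. The product of step 1 lies 4.0 kcal/mol below the starting molecule; step 2's barrier is 88.7 kcal/mol; so its saddle point lies 84.7 kcal/mol above the starting molecule.

Where does this road stop, and where is its top? This group of numbers is about the chain as a whole. This chain ends 31.1 kcal/mol above the starting molecule. The saddle point of step 2, 84.7 kcal/mol above the starting molecule, is the highest point of this chain. On the steps themselves: the largest barrier, 88.7 kcal/mol, is step 2's, and no rise to a later saddle point is larger: judged by electronic energy, step 2 is the slowest step of this chain.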